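Where between reactants and products does the saddle point of this step lie? The reaction as drawn is `C1CC1[S-:6].COc1cccc([S:2][S:3]C)c1>>C[S:3][S:6]C1CC1.COc1cccc([S-:2])c1`. The step drawn here, read from left to right, is a thiol-disulfide exchange, in which a thiolate attacks one sulfur of a disulfide and the other sulfur leaves as a thiolate. This calculation treats one thiolate anion and one disulfide in a continuum model of the solvent, with no explicit solvent molecule and with no thiol or added base. Partner A is `[S-:6]C1CC1`, which bears S6, and partner B is `COc1cccc([S:2][S:3]C)c1`, which bears S2 and S3.

Partner A is built on a three-membered carbon ring. S6 stands on that ring and carries the formal negative charge. In partner B, S3 bears a methyl group, while S2 bears a benzene ring with a methoxy group meta to the sulfur. Reading across the arrow, S6-S3 forms and S3-S2 breaks, which leaves S3 with its methyl group in `CSSC1CC1` and S2 as the anionic sulfur of `COc1cccc([S-])c1`. Three things remain open from the drawing alone. What geometry do the three sulfur atoms take at the saddle point? Which way does electron density move between the partners? What does the step cost?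

Geometry comes first, and two lengths serve as reference: S3-S2 measuring 2.10 Å at the reactant end of the path and S6-S3 measuring 2.09 Å at the product end of the path. The optimised saddle point has S6-S3 at 2.71 Å and S3-S2 at 2.35 Å at the transition state, with an angle S6-S3-S2 of 175° at the transition state.

Charges are IAO charges and bond orders are Wiberg bond orders in the IAO basis, at B3LYP-D3(BJ)/ma-def2-SVP (with p functions on hydrogen). How far has each bond come on that measure? S6-S3 has covered 31% of the way to its product bond order at the transition state, and S3-S2 has covered 36% of the way to its product bond order. The two forming and breaking bonds have made 33% of their change in bond order on average. In the calculation, the saddle point is early.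

The charges speak to the direction of electron movement. The attacking sulfur has S6 with a charge of -0.82 e at the reactant end of the path, then S6 with a charge of -0.55 e at the transition state. On partner B, the sulfur that departs has S2 with a charge of 0.02 e at the reactant end of the path, then S2 with a charge of -0.22 e at the transition state.

The remaining questions concern energies. Unless the sentence names something else, read every energy as electronic energy at ωB97M-V/def2-TZVP on geometries from B3LYP-D3(BJ)/ma-def2-SVP (with p functions on hydrogen) in a conductor-like polarizable continuum model of water and every barrier as measured from the separated molecules; the geometries were optimised in that medium too. Which direction of electron flow do the frontier orbitals favour? The gap from the HOMO of partner A to the LUMO of partner B at B3LYP-D3(BJ)/ma-def2-SVP (with p functions on hydrogen), 3.8 eV, is smaller than the gap from the HOMO of partner B to the LUMO of partner A at B3LYP-D3(BJ)/ma-def2-SVP (with p functions on hydrogen), 6.7 eV. What does it cost to bend each partner into shape? The electronic distortion energy of partner A at B3LYP-D3(BJ)/ma-def2-SVP (with p functions on hydrogen) in a conductor-like polarizable continuum model of water, 0.1 kcal/mol, is smaller than that of partner B, 7.9 kcal/mol. Set against that cost, the calculation has an electronic interaction energy of -10.9 kcal/mol between the two distorted partners at the transition state at B3LYP-D3(BJ)/ma-def2-SVP (with p functions on hydrogen) in a conductor-like polarizable continuum model of water.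

How high is the step, and where does it end? The climb itself is a barrier that comes to 4.6 kcal/mol above the separated molecules, in electronic energy at ωB97M-V/def2-TZVP//B3LYP-D3(BJ)/ma-def2-SVP (with p functions on hydrogen) in a conductor-like polarizable continuum model of water. The step closes with a -8.3 kcal/mol reaction energy between the separate, relaxed molecules of the two sides, in electronic energy at ωB97M-V/def2-TZVP//B3LYP-D3(BJ)/ma-def2-SVP (with p functions on hydrogen) in a conductor-like polarizable continuum model of water.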